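`C[Se@:4](=[O:9])[CH2:2][CH2:1]c1ccccn1`

Start with what the drawing puts on the reacting atoms. Se4 carries a methyl group, the oxygen O9 on a double bond, and the methylene carbon C2, and it is drawn with a defined configuration. C2 has two hydrogens and is joined to C1. C1 is a second methylene carbon: one of its two hydrogens is the named H1, and its remaining substituent is a pyridine ring, attached through the ring carbon next to the ring nitrogen. The pyridine ring has six ring atoms, five carbons and one nitrogen. The reaction as drawn is `C[Se@:4](=[O:9])[CH2:2][CH2:1]c1ccccn1>>C[Se:4][OH:9].c1ccc([CH:1]=[CH2:2])nc1`. As drawn, from left to right, this step is a selenoxide syn elimination.

What I want from a drawing is a list of what moves and what stays. One molecule goes in, `C[Se@:4](=[O:9])[CH2:2][CH2:1]c1ccccn1`, and two come out, `C[Se:4][OH:9]` and `[CH2:2]=[CH:1]c1ccccn1`. The oxygen O9 takes up H1 from C1: H1-O9 forms and H1-C1 breaks. C2-Se4 breaks as well, and this cuts the selenium away from the carbon chain. Se4-O9 drops to a single bond, and C1-C2 rises to a double bond. By the drawing, one bond forms, two break, and two others change order.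

Now for what stays. The methyl group remains on Se4, and O9 remains on Se4 too, now carrying H1. Selenium goes from three groups to two. C2 keeps both of its hydrogens and ends as the terminal methylene of the new alkene. C1 keeps one hydrogen and the pyridine ring, which comes through the step as it went in. On the carbon side, a saturated two-carbon link has become an alkene with the pyridine ring on C1. The atoms that carry the change are H1, O9, Se4, C2 and C1, and at the saddle point they form a ring of five atoms.

Counted from the minimum at the reactant end of the path, the energies are electronic, at B3LYP-D3(BJ)/def2-SVP in the gas phase; how far a bond has come is measured by the share made of its change in Wiberg bond order from end to end of the path. 15.5 kcal/mol is the barrier, -6.6 kcal/mol the reaction energy. The saddle point in numbers: H1-O9 1.26 Å (bond order 0.43), H1-C1 1.36 Å (bond order 0.45) and C2-Se4 2.32 Å (bond order 0.57). At the saddle point the three forming and breaking bonds have come 44% of their way on the mean; its class, 75 steps computed alike, has a median of 46%, with eight of ten from 44% to 48%: this step lies at the lower edge of that span, within a point of its end. Cut in two at their median reaction energy, -6.6 kcal/mol, these steps stand so: the more downhill half has its saddle points at a median of 46%, the other half at 47%: within a point of each other: in this class the two halves do not part; this step is of the more downhill half. Three classes, computed alike and ordered by their median reaction energies, each with that median and, behind it, the median of how far the bonds have come at its saddle points: a 1,3-dipolar cycloaddition of an azide to an alkyne, 156 steps: -66.5 kcal/mol, 22%; a 6 pi electrocyclic ring closure, 176 steps: -22.7 kcal/mol, 40%; this step's class, 75 steps: -6.6 kcal/mol, 46%. Eight of ten or more of the steps of this step's class keep within 2 points of its median; allow for as much on a next step of the class.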